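`Oc1ccc2c(-c3cc[c:9]([O-:7])cc3O)c(-c3cccnc3)oc2c1.C[CH2:2][Br:8]`

Note to self on what "the barrier" means for this step. On one side O7 carries the negative charge and sits on C9 of a benzene ring. Both ring neighbours of C9 bear a hydrogen, and the hydroxyl group stands one atom further round. Opposite C9, the ring is bonded to a fused bicyclic ring system that has a second hydroxyl group and a pyridine ring. On the other side C2 carries Br8, two hydrogens and a methyl group. The reaction as drawn: `Oc1ccc2c(-c3cc[c:9]([O-:7])cc3O)c(-c3cccnc3)oc2c1.C[CH2:2][Br:8]>>C[CH2:2][O:7][c:9]1ccc(-c2c(-c3cccnc3)oc3cc(O)ccc23)c(O)c1.[Br-:8]`.

As drawn, from left to right, this step is a displacement of halide from an alkyl halide by an aryloxide.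

O7-C2 forms, C2-Br8 breaks, and the products include a bromide ion. There is one saddle point for this step, so how high is it? And how many different numbers can honestly carry the name "barrier" for that one structure?

Ground rules before any energy: the level is OrbMol v2 in the gas phase, the energies are given in electronic energy and a barrier is counted from the separated molecules, unless something else is named. OrbMol v2 is a neural network potential trained on ωB97M-V/def2-TZVPD energies and forces; only one starting conformer was followed.

On that footing the step has a barrier that comes to 2.7 kcal/mol, in electronic energy.

The treatment of low modes after Grimme gives each vibration an entropy between that of a harmonic oscillator and that of a free rotor, closer to the rotor the softer the vibration, while zero-point energy and enthalpy stay harmonic. With that treatment the same saddle point has a barrier that comes to 15.8 kcal/mol, in free energy (low modes after Grimme, 1 atm). Going from electronic energy to free energy (low modes after Grimme, 1 atm) raises the barrier by 13.1 kcal/mol.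

The standard state is the remaining setting to look at. With it changed, the step shows a barrier that comes to 13.9 kcal/mol, in free energy (low modes after Grimme, 1 M). Going from electronic energy to free energy (low modes after Grimme, 1 M) raises the barrier by 11.2 kcal/mol.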